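Notes to self, reading the drawing first: `n1cc(-c2ccccc2)cc(c1Cl)[C@@H](O)[C:7](C(OC)=O)=[CH2:5].C[CH:8]C>>O[C@H](c1cc(-c2ccccc2)cnc1Cl)[C:7]([CH2:5][CH:8](C)C)C(=O)OC`. C5 is the bare methylene end of the double bond, with only hydrogens on it. C7, at the other end, carries the methyl ester group and the carbinol carbon, and that carbon bears the hydroxyl group and a pyridine ring with chlorine and phenyl substituents. C8 is the radical carbon of the isopropyl radical, with two methyl groups on it. C5-C8 forms, and C5-C7 becomes a single bond. In the product C7 is the radical carbon, next to the ester carbonyl.

The step is an addition of a carbon radical to the methylene carbon of an alkene that bears a carbonyl group.

The forecaster reasoned that two methyl groups made the isopropyl radical electron-rich and nucleophilic, and that the ester group made the alkene electron-poor. Polar charge transfer from radical to alkene should then lower the barrier. The forecaster judged the step strongly exothermic, so the transition state should be early, with C5-C8 long. The forecaster assumed that dispersion with the large substrate would bind the two partners, and that this binding would raise the barrier as counted.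

Now the geometry. The forming bond is the one to look at: the computed structure has C5-C8 at 2.34 Å in the transition structure, set beside C5-C8 of length 1.55 Å at the product end of the path. The blind guess of 2.32 Å for C5-C8 at the saddle point lay 0.02 Å too short. The alkene bond runs through C5-C7 at 1.33 Å at the reactant end, C5-C7 at 1.35 Å at the transition state and C5-C7 at 1.48 Å at the end of the path.

Then the energy. Gas-phase electronic energy is meant, measured from the complex of the two partners. A neural network potential named OrbMol v2 supplied energies and coordinates. The climb comes out as a 2.6 kcal/mol barrier. The blind forecast of 6.5 kcal/mol for the barrier came out 3.9 kcal/mol too high. For the whole step the computation shows a reaction energy of -28.9 kcal/mol between the minima at either end. The barrier counts from a single conformer and arrangement of the partners, and a lower one may exist. The potential was built to copy ωB97M-V/def2-TZVPD.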